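`c1ccc([N+:7](=[CH2:5])[O-:4])cc1.O=C1OC[CH:6]=[CH:2]1`

Five atoms make up the ring in which the bonds change: C5, N7 and O4 on one side, C2 and C6 on the other, as drawn in `c1ccc([N+:7](=[CH2:5])[O-:4])cc1.O=C1OC[CH:6]=[CH:2]1>>O=C1OC[C@H:6]2[O:4][N:7](c3ccccc3)[CH2:5][C@@H:2]12`. The step drawn here, read from left to right, is a 1,3-dipolar cycloaddition of a nitrone to an alkene. Two bonds form, C5-C2 and O4-C6. C5-N7 drops to a single bond, and C2-C6 drops to a single bond. The transition state in the calculation is the endo one.

How high is the climb over that saddle point? Which kind of energy does the number belong to, and from which zero is it counted?

What follows is electronic energy at ωB97M-V/def2-TZVP on geometries from B3LYP-D3(BJ)/def2-SVP in the gas phase wherever nothing else is named, with each barrier counted from the separated molecules. Here the calculation gives a 5.7 kcal/mol barrier in electronic energy above the separated molecules at ωB97M-V/def2-TZVP//B3LYP-D3(BJ)/def2-SVP in the gas phase. With zero-point energy included, the step has a 7.3 kcal/mol barrier in electronic energy with zero-point energy above the separated molecules at ωB97M-V/def2-TZVP//B3LYP-D3(BJ)/def2-SVP in the gas phase. In enthalpy, the step shows a 6.7 kcal/mol barrier in enthalpy above the separated molecules at ωB97M-V/def2-TZVP//B3LYP-D3(BJ)/def2-SVP in the gas phase. Free energy comes next, and the same saddle point carries a 20.6 kcal/mol barrier in free energy (harmonic, 1 atm) above the separated molecules at ωB97M-V/def2-TZVP//B3LYP-D3(BJ)/def2-SVP in the gas phase. Moving to a molar standard state, the computed step has an 18.7 kcal/mol barrier in free energy (harmonic, 1 M) above the separated molecules at ωB97M-V/def2-TZVP//B3LYP-D3(BJ)/def2-SVP in the gas phase.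

The treatment of low modes after Grimme gives each vibration an entropy between that of a harmonic oscillator and that of a free rotor, closer to the rotor the softer the vibration, while zero-point energy and enthalpy stay harmonic. With that treatment, the saddle point comes with a 21.2 kcal/mol barrier in free energy (low modes after Grimme, 1 atm) above the separated molecules at ωB97M-V/def2-TZVP//B3LYP-D3(BJ)/def2-SVP in the gas phase. On the molar standard state, the same treatment gives a 19.3 kcal/mol barrier in free energy (low modes after Grimme, 1 M) above the separated molecules at ωB97M-V/def2-TZVP//B3LYP-D3(BJ)/def2-SVP in the gas phase.

So far every barrier has stood on the separated molecules. From where else can the count begin? The two molecules also form a complex, and that complex is the minimum at the reactant end of the path. The step then has a 15.7 kcal/mol barrier in electronic energy above the complex of the two partners at ωB97M-V/def2-TZVP//B3LYP-D3(BJ)/def2-SVP in the gas phase. In harmonic free energy on the molar standard state, the same saddle point shows an 18.5 kcal/mol barrier in free energy (harmonic, 1 M) above the complex of the two partners at ωB97M-V/def2-TZVP//B3LYP-D3(BJ)/def2-SVP in the gas phase. With low modes after Grimme, it shows a 17.8 kcal/mol barrier in free energy (low modes after Grimme, 1 M) above the complex of the two partners at ωB97M-V/def2-TZVP//B3LYP-D3(BJ)/def2-SVP in the gas phase.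

How far apart do the two zeros lie? Counted from the complex of the two partners the barrier in electronic energy at B3LYP-D3(BJ)/def2-SVP in the gas phase is 12.9 kcal/mol higher than counted from the separated molecules. Keep basis-set superposition in mind: with a double-zeta basis, partners that sit close use each other's basis functions, so the complex and the saddle point both come out a few kcal/mol too low relative to the separated molecules.

Where does the step lead? The path ends with a reaction energy in electronic energy between the minima at the two ends of the path at B3LYP-D3(BJ)/def2-SVP in the gas phase that comes to -22.2 kcal/mol. The step also has a reaction energy in electronic energy between the minima at the two ends of the path at ωB97M-V/def2-TZVP//B3LYP-D3(BJ)/def2-SVP in the gas phase that comes to -26.8 kcal/mol.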